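Every bond stays in place on both sides of this step, and the start and the end carry the same drawing. Here is the molecule: `[CH3:2][n:9]1[c:6](-[c:5]2[c:1]3[s:10]cc(-c4ccc5c(c4)ncs5)c3c(N)n[cH:8]2)[cH:3]c(C)n1` I read the moving part first. It is C5-C6, the link between a pyridine ring and a methylated pyrazole. The pyrazole has five ring members. The pyridine has six and shares an edge with a thiophene ring. A benzothiazole hangs from that thiophene, away from the axis, and I set it aside. The motion is a rotation around the bond that joins two aromatic rings, by way of the flat form. I need a source for every figure. Energies and structures rest on OrbMol v2 (a neural network potential). Now I list the neighbours. Next to the axis, C8 bears a hydrogen, C1 belongs to a fused ring, C3 bears a hydrogen and N9 bears a methyl group. Going through the plane brings C1 past C3 and C8 past N9. A second flat form, C1 beside N9, was left out.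

The forecaster looked at the drawing alone and took the methyl on N9, directly beside the moving bond, as the main steric driver. In the flat form on this path, it saw the methyl pressing against H8 and H3 pointing towards S10. The forecaster judged the methyl contact the harder of the pair, yet softened by the outward splay of substituents on a five-membered ring, and it took the hydrogen-to-sulfur contact as moderate, eased in the same way by the fused thiophene. The other flat form, with the methyl against sulfur, looked much worse, which made this path the one to expect. With conjugation too weak to hold the rings level and both edges crowded, it pictured a clearly twisted start, turned a little further than a simple phenyl analogue. Flattening lost no conjugation and even regained some, offsetting part of the repulsion, while the methyl could rotate to straddle H8 and the angles at C5 and C6 could open. All of this led the forecaster to commit to a modest barrier.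

Now I turn to the calculation. The potential stands in for ωB97M-V/def2-TZVPD. I want the geometry before the energy, and I start with the turn itself. The twist about C5-C6 is about 50° in the form it leaves, 0° at the saddle point and about 55° in the form it reaches. For the twist at the start the guess came to 52°, about 2° too wide. The torsion C1-C5-C6-N9 is 180° at the transition state. I stay with the axis and its surroundings for a moment. C5-C6 stays at 1.47 Å throughout. In the form it leaves the angle C5-C6-C3 is 130°, at the transition state 129°, in the form it reaches 130°. Then I walk the contacts around the crossing. At the transition state, where C1 meets C3, S10···H3 is down to 2.42 Å. On the edge where C8 faces N9, the closest contact at the transition state is H8···H2 at 2.06 Å. The energies come last. Gas-phase electronic energy is meant, counted from the starting form. I read off a barrier of 5.3 kcal/mol. A single initial conformer underlies the barrier. The end minus the start is 0.0 kcal/mol, too little to call one the lower. I hold the forecast up beside this result. For the barrier the forecast came to 5.0 kcal/mol, 0.3 kcal/mol too low.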